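What has to happen to the bonds in `CC(=O)[C:3]([C:2](C)=[O:8])=[C:6]=[O:4].C[C:1]#[CH:10]>>CC(=O)[c:3]1[c:2](C)[o:8][c:1](C)[cH:10][c:6]1=[O:4]`, and how high is the barrier?

As drawn, from left to right, this step is a [4+2] cycloaddition of an alpha-oxoketene with an alkyne to a 4H-pyran-4-one.

O8-C1 and C6-C10 are the two bonds to be made, and no bond between the labelled atoms is broken outright; the other changes are changes of order between atoms that stay bonded.

Take the two molecules in turn. The ketene molecule is built around C3, which carries three things: the ketene unit, with C3 doubly bonded to C6 and C6 doubly bonded to O4; the acetyl group that holds C2, with its methyl group and its double bond to O8; and another acetyl group, whose atoms bear no labels and whose bonds stay as drawn. The other molecule is propyne: C1 and C10 are joined by a triple bond, C1 carries a methyl group and C10 carries a hydrogen.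

O8, C2, C3 and C6 form a chain with O8 and C6 at its two ends. These two ends take up the alkyne: O8 bonds to C1, the carbon with the methyl group, and C6 bonds to C10, the carbon with the hydrogen. Within the chain, O8-C2 drops to a single bond, C2-C3 rises to a double bond, and C3-C6 drops to a single bond. C1-C10 drops from a triple to a double bond. C6-O4 is drawn as a double bond on both sides of the arrow.

The product holds one new six-membered ring of O8 and five carbons. In it C6 bears the carbonyl oxygen O4, C3 bears the unlabelled acetyl group, C2 and C1 each bear a methyl group, and C10 bears its hydrogen.

Counted from the separated molecules; in this class two molecules meet at the saddle point; all at B3LYP-D3(BJ)/def2-SVP, geometries and harmonic frequencies too, as ideal gases at 298.15 K and 1 atm each. A Gibbs free energy of activation adds to the electronic barrier the changes in zero-point energy, thermal enthalpy and, times minus the temperature, entropy. 11.9 kcal/mol in electronic energy, 24.7 kcal/mol in free energy: a correction of +12.8 kcal/mol. The entropy term alone comes to +12.5 kcal/mol: at the saddle point two molecules move as one unit, and free motion has turned into vibration. In the 239 reactions counted for this class the median correction is +12.7 kcal/mol, four in five from +11.4 kcal/mol to +13.9 kcal/mol; here it lies inside that range. Among these reactions a correction of +12.7 kcal/mol brought the electronic barrier to the one in free energy, within a margin of 1.3 kcal/mol, in at least four cases in five. Here: 11.9 kcal/mol plus 12.7 kcal/mol makes 24.6 kcal/mol, against 24.7 kcal/mol computed: 0.1 kcal/mol apart, inside the margin. With the geometries unchanged, a better level, ωB97M-V/def2-TZVP, gives this step an electronic barrier of 19.2 kcal/mol.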